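The azide `C[Si](C)(C)[N:5]=[N+:6]=[N-:9]` carries a trimethylsilyl group on N5, the nitrogen bonded to silicon; its chain runs on through N6, with a formal positive charge, to the terminal N9, with a formal negative charge. The alkyne `C[C:8]#[C:4]Br` has a bromine on C4 and a methyl group on C8. The product as drawn is `C[Si](C)(C)[n:5]1[n:6][n:9][c:8](C)[c:4]1Br`. The step drawn here, read from left to right, is a 1,3-dipolar cycloaddition of an azide to an alkyne. Two bonds form between the two molecules. The new bond N5-C4 joins the silylated nitrogen to the carbon that bears bromine. The new bond N9-C8 joins the terminal nitrogen to the carbon that bears the methyl group. The ring of the product has five atoms, three nitrogens and two carbons, and N6, which takes part in neither new bond, lies between N5 and N9. C4-C8, drawn as a triple bond in the alkyne, is a ring bond in the product; N5-N6 and N6-N9, both drawn double in the azide, are ring bonds there as well. A solvent model enters by single points alone, on the geometries optimised in the gas phase; every barrier here is an electronic energy at B3LYP-D3(BJ)/def2-SVP; each barrier stands above the separated molecules. In the gas phase this step's barrier is 17.2 kcal/mol; in a conductor-like polarizable continuum model of acetonitrile it is 19.3 kcal/mol: the change of medium shifts the barrier by +2.1 kcal/mol. With 486 steps of this class counted, the barrier shifts by a median of +2.0 kcal/mol, in eight of ten steps by +1.0 kcal/mol to +3.1 kcal/mol; this step, itself counted, lies within that span. Turning to a further step of this class, the estimate of the barrier in the conductor-like model of acetonitrile is the value in the gas phase plus 2.0 kcal/mol; the margin that goes with the estimate is 1.1 kcal/mol (so far does the span reach from its median); such a margin leaves the continuum model's own error aside; with 1.1 kcal/mol of margin on 2.0 kcal/mol, eight cases of ten share the sign of the shift, while its size runs from +1.0 kcal/mol to +3.1 kcal/mol. With this step's own numbers the rule reads 17.2 kcal/mol plus 2.0 kcal/mol, or 19.2 kcal/mol, and the calculation in the conductor-like model of acetonitrile has 19.3 kcal/mol, and that leaves 0.1 kcal/mol, inside the margin; without the 2.0 kcal/mol of the rule the gap is 2.1 kcal/mol.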